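`C/[N:4]=[C:1](\c1ccc(F)cc1)[O:2][c:5]1ccccc1`

In the left-hand molecule, C1 has three partners: a phenyl ring with fluorine in the para position, the oxygen O2, and the nitrogen N4 through a double bond. O2 has a plain phenyl ring on its other side, joined through the ring carbon C5. N4 bears a methyl group as its only substituent besides C1. That molecule is an imidate, an aryl ester of an imidic acid, and the right-hand molecule is an amide. The step as drawn is `C/[N:4]=[C:1](\c1ccc(F)cc1)[O:2][c:5]1ccccc1>>C[N:4]([C:1](c1ccc(F)cc1)=[O:2])[c:5]1ccccc1`. As drawn, from left to right, this step is a Chapman rearrangement.

Reading across the arrow, the C5-O2 bond breaks and the C5-N4 bond forms. C5 passes from O2 to N4, and it takes its whole phenyl ring with it. The three-atom chain of O2, C1 and N4 carries that ring at its oxygen end on the left and at its nitrogen end on the right. Within the chain, C1-N4 drops to a single bond and O2-C1 rises to a double bond. On the right, O2 is a carbonyl oxygen whose one partner is C1, and C1 is the carbonyl carbon of the amide, bearing the fluorinated ring. N4 is now the amide nitrogen, bonded to three carbons: the methyl carbon, C1 and C5. The carbon that passes across is the ipso position of the otherwise unsubstituted phenyl group. Both ring positions next to C5 carry hydrogen only.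

Each reaction energy is taken between the reactant and the product, each at its lowest located minimum; all energies are electronic energies in the gas phase; both levels are run on one set of geometries, from B3LYP-D3(BJ)/def2-SVP. From B3LYP/def2-SVP to B3LYP-D3(BJ)/def2-SVP this step's reaction energy goes from -19.0 kcal/mol to -22.3 kcal/mol: a shift of -3.3 kcal/mol. For this class (151 counted steps), the shift has its median at -2.4 kcal/mol; -3.4 kcal/mol to -1.7 kcal/mol holds eight of ten; among those counted, this step lies inside that span. For a further step in this class, the estimate of the reaction energy at B3LYP-D3(BJ)/def2-SVP is the value at B3LYP/def2-SVP less 2.4 kcal/mol, usually to within 1.0 kcal/mol (how far the span above reaches from its median); the margin is on the shift between the two levels alone, not on how accurate either level is. For this step the rule yields -19.0 kcal/mol less 2.4 kcal/mol, that is -21.4 kcal/mol; at B3LYP-D3(BJ)/def2-SVP the calculation gives -22.3 kcal/mol, a gap of 0.9 kcal/mol, inside the margin.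

How often such an estimate holds was counted on some computed cases of the class; for further cases it may hold less often.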